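Take the labels in `FC(F)(F)[C:3]([CH:5]=[C:7]=[O:2])=[O:1].Fc1ccc([C:10]#[CH:9])cc1>>Fc1ccc(-[c:10]2[c:7](=[O:2])[cH:5][c:3](C(F)(F)F)[o:1][cH:9]2)cc1`: the bonds to make are O1-C9 and C7-C10, and no bond has to break outright. The step drawn here, read from left to right, is a [4+2] cycloaddition of an alpha-oxoketene with an alkyne to a 4H-pyran-4-one.

The left-hand molecule, `FC(F)(F)[C:3]([CH:5]=[C:7]=[O:2])=[O:1]`, is a short open chain. C3 is a ketone carbon: it carries the carbonyl oxygen O1 and a trifluoromethyl group, and it is joined to C5. C5 bears one hydrogen and links C3 to C7, the ketene carbon that carries O2. The partner, `Fc1ccc([C:10]#[CH:9])cc1`, is a terminal alkyne: C9 bears one hydrogen, and C10 bears a benzene ring with a fluorine para to the alkyne.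

The new O1-C9 bond joins the ketone oxygen to the hydrogen-bearing end of the alkyne. The new C7-C10 bond joins the ketene carbon to the aryl-bearing end. Four further bonds on the drawn structures change their order. O1-C3 drops to a single bond. C3-C5 rises to a double bond. C5-C7 drops to a single bond. C9-C10 goes from a triple bond to a double bond.

The product, `[O:2]=[c:7]1[cH:5][c:3](C(F)(F)F)[o:1][cH:9][c:10]1-c1ccc(F)cc1`, has a new ring of six atoms, in which O1 links C3 and C9. C7 is now a ring carbonyl carbon that keeps O2 and is bonded to C10. C3 keeps the trifluoromethyl group, C10 keeps the fluorinated benzene ring, and C5 and C9 each keep their hydrogen.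

Barriers from the separated molecules, in electronic energy, in the gas phase, on geometries optimised at B3LYP-D3(BJ)/def2-SVP. This step's barrier reads 25.1 kcal/mol at M06-2X/def2-TZVP and 23.7 kcal/mol at ωB97M-V/def2-TZVP, a move by -1.4 kcal/mol. Of its class 47 steps are computed alike: for them that move has a median of -0.8 kcal/mol, and eight of ten lie between -1.6 kcal/mol and -0.2 kcal/mol: this step lies inside that span. What to allow for on a next step of this class computed alike: 0.8 kcal/mol around the barrier at M06-2X/def2-TZVP with the class's median added, as in eight of ten or more of these steps. Held against this step: the sum, 24.3 kcal/mol, lies 0.6 kcal/mol from the barrier at ωB97M-V/def2-TZVP, 23.7 kcal/mol: inside the allowance.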